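Four bonds have to change in `CC(C)(C)[C:1]#[N+:6][N-:5][C:4](C)=[O:3]>>CC(C)(C)[c:1]1[o:3][c:4](C)[n:5][n:6]1`: C1-O3, N5-C4, C1-N6 and C4-O3. C1-O3 is the one new bond: on the left nothing links C1 to O3, and on the right they are neighbours in a ring. The other three are already present and change their order. C4-O3 starts as the carbonyl double bond and drops to a single bond. N5-C4 starts as a single bond between the negatively charged nitrogen and the carbonyl carbon, and rises to a double bond. C1-N6 starts as a triple bond and drops to a double bond, taking the ring of the product with its double bonds written out.

Read the left-hand structure as a chain: C1, N6, N5, C4, O3. A tert-butyl group stands on C1 at one end, and a methyl group stands on C4, next to the oxygen at the other end. Joining the two ends, C1 and O3, closes a five-membered ring, so the step needs one molecule and no partner. Nothing leaves and nothing comes in. The formal charges go as well: the plus on N6 and the minus on N5 stand on neighbouring atoms in the reactant, and the product is drawn with none. In curved arrows the electrons run along the chain: from N5 into N5-C4, out of C4-O3 onto O3, from O3 into C1-O3, and out of C1-N6 onto N6.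

How high is the barrier to this ring closure?

No structure was relaxed in a solvent: each number there rests on single points at the gas-phase geometries and is set against the gas phase; energies are electronic, at B3LYP-D3(BJ)/def2-SVP, the barrier counted from the minimum at the reactant end of the path; 0.5 kcal/mol or less counts as about the same. The calculation gives the ring closure a barrier of 4.9 kcal/mol in the gas phase. With the conductor-like model, acetonitrile raises the barrier by 1.4 kcal/mol; toluene raises it by 0.8 kcal/mol. The tert-butyl group stays on C1 and the methyl group stays on C4 throughout. With SMD, acetonitrile raises the barrier by 1.5 kcal/mol; toluene raises it by 1.4 kcal/mol. The two continuum models part most for toluene: SMD gives a barrier 0.6 kcal/mol higher than the conductor-like model. The bond between the two nitrogens is drawn single on both sides of the arrow. Charges are IAO charges. The labelled atoms are C1, the carbon bearing the tert-butyl group; N6 and N5, the two nitrogens; C4, the carbon bearing the methyl group; and O3, the carbonyl oxygen; at them C1-O3 forms, N5-C4 rises to a double bond, C4-O3 drops to a single bond and C1-N6 drops to a double bond. At the transition state the labelled atoms bear about as much charge, signs aside, as at the reactant end of the path. Take 100 steps computed alike whose labelled atoms bear about as much charge, signs aside, at the transition state: acetonitrile in the conductor-like model lowers the barrier in 46 of them, leaves it about the same in 36 and raises it in 18; this step is among the 18 with the higher barrier; in SMD acetonitrile raises this step's barrier.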